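In `COC[C:6]1=[CH:3][C@@H:9](C)[S:1](=O)(=O)[CH2:5]1>>COC[C:6](/[CH:3]=[CH:9]\C)=[CH2:5].O=[S:1]=O`, C9-S1 and C5-S1 have to break. The step drawn here, read from left to right, is a cheletropic loss of sulfur dioxide from a 3-sulfolene to a diene.

What does the left side hold? One molecule, a five-membered ring of one sulfur atom and four carbon atoms. S1 bears two oxygen atoms, each drawn with a double bond to sulfur.

What sits at the carbons of the two breaking bonds? C9 is a stereocentre, with a methyl group and one hydrogen beside its bonds to S1 and C3. C5 is a methylene group joined to S1 and C6.

Where is the double bond of the ring? It lies between C3 and C6. C3 bears one hydrogen, and C6 bears the methoxymethyl group.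

What stands on the right side? Two separate molecules. One is sulfur dioxide, S1 with its two oxygen atoms and no bond to carbon. The other is an open chain running C5, C6, C3, C9.

How do the carbon-carbon bonds differ between the two sides? No new bond joins atoms that were apart. C9-C3 rises to a double bond, and C6-C5 rises to a double bond. C3-C6 drops to a single bond. Across C9-C3, the drawing places the methyl group and C6 on the same side.

One set of geometries, optimised at B3LYP-D3(BJ)/def2-SVP, serves both levels; the comparison is of electronic energies in the gas phase; a reaction energy is the difference between the separate, relaxed molecules of the two sides.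

This step's reaction energy is 20.7 kcal/mol at M06-2X/def2-TZVP and 21.5 kcal/mol at ωB97M-V/def2-TZVP; the shift is +0.8 kcal/mol.

In this class, with 493 steps counted, the median shift is +0.8 kcal/mol, with eight of ten between +0.4 kcal/mol and +1.5 kcal/mol; this step, one of those counted, lies inside that span.

With a further step of this class in hand, its reaction energy at M06-2X/def2-TZVP plus 0.8 kcal/mol stands for the one at ωB97M-V/def2-TZVP, with a margin of 0.7 kcal/mol (how far the span above reaches from its median); the margin is on the shift between the two levels alone, not on how accurate either level is.

On this step 20.7 kcal/mol plus 0.8 kcal/mol gives 21.5 kcal/mol, which is the value computed at ωB97M-V/def2-TZVP to the tenth.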